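How does this six-membered ring come apart, and how high is the barrier to that?

Let us start with the reactant, `O=[C:4]1[CH2:1][CH:5]=[C:9](C(F)(F)F)[CH2:6][O:8]1`, and read the ring atom by atom. C4 is a carbonyl carbon: it carries the exocyclic oxygen and is joined to the ring oxygen O8, so C4 and O8 make up the ester group of a lactone. On its other side C4 is joined to C1, a methylene carbon. C1 is joined to C5, a carbon with one hydrogen, and C5 has a double bond to C9. C9 carries the trifluoromethyl group and no hydrogen. C6, the other methylene carbon, sits between C9 and O8, which completes the ring.

Now the step as drawn: `O=[C:4]1[CH2:1][CH:5]=[C:9](C(F)(F)F)[CH2:6][O:8]1>>O=[C:4]=[O:8].FC(F)(F)[C:9]([CH:5]=[CH2:1])=[CH2:6]`. Read the two sides against each other. On the right stand carbon dioxide, `O=[C:4]=[O:8]`, and the diene `[CH2:1]=[CH:5][C:9](=[CH2:6])C(F)(F)F`. Carbon dioxide is made of C4, its exocyclic oxygen and O8, so two ring bonds must break: C1-C4 and C6-O8. No new connection appears between atoms that were apart. The other four ring bonds stay in place and change their order. C1 and C6 end up as the two methylene ends of the diene, and C9 is one of its inner carbons. So the question is how much energy it costs to reach the saddle point between this ring and the two products.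

No structure was relaxed in a solvent: each number there rests on single points at the gas-phase geometries and is set against the gas phase; energies are electronic, at B3LYP-D3(BJ)/def2-SVP, the barrier counted from the minimum at the reactant end of the path; 0.5 kcal/mol or less counts as about the same. For the break-up of the ring the calculation finds a barrier of 42.2 kcal/mol in the gas phase. The trifluoromethyl group stays on C9 on both sides of the arrow. In acetonitrile the conductor-like model lowers the barrier by 1.2 kcal/mol and SMD lowers it by 1.0 kcal/mol. In toluene the conductor-like model lowers the barrier by 0.6 kcal/mol and SMD lowers it by 0.2 kcal/mol: the second counts as about the same as in the gas phase. Of the two solvents in the conductor-like model, acetonitrile gives the lower barrier, by 0.6 kcal/mol. By charge is meant the IAO charge. The labelled atoms are the six ring atoms as drawn, C4, C1, C5, C9, C6 and O8: C1-C4 and C6-O8 break, O8-C4, C1-C5 and C9-C6 rise to double bonds, and C5-C9 drops to a single bond. Signs aside, the labelled atoms bear about as much charge at the transition state as at the reactant end of the path. Take 100 steps computed alike whose labelled atoms bear about as much charge, signs aside, at the transition state: acetonitrile in the conductor-like model lowers the barrier in 51 of them, leaves it about the same in 33 and raises it in 16; this step is among the 51 with the lower barrier; in SMD acetonitrile lowers this step's barrier.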